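`N[c:2]1o[cH:4][c:6](O)[c:8]1N`

Student: How high is the barrier when this furan closes C2 onto C4, and how near does a number taken from related reactions come to it?

Tutor: Begin with the drawings. The reactant is `N[c:2]1o[cH:4][c:6](O)[c:8]1N`, a ring of five atoms: one oxygen and four carbons. C2 and C4 are the two carbons that flank the ring oxygen. C2 bears an amino group, C4 bears a hydrogen, C6 bears the hydroxy group, and C8 bears the second amino group. C2 and C4 are not bonded to one another in the reactant; the oxygen lies between them.

Now the product, `N[C@:2]12O[C@H:4]1[C:6](O)=[C:8]2N`. Here C2-C4 forms. With the oxygen still attached to both carbons, a ring of three atoms appears, and it is fused to a ring of four carbons, C2, C4, C6 and C8. The drawn double bonds move as well. C2-C8 drops to a single bond, C6-C4 drops to a single bond, and C6-C8 rises to a double bond. So one bond is made, no bond is cut, and three others change their order.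

What does this closure cost? A word on conventions is needed: the level is ωB97M-V/def2-TZVP//B3LYP-D3(BJ)/def2-SVP in the gas phase and the energies are given in electronic energy, unless something else is named; a barrier is counted from the minimum at the reactant end of the path. For the climb to the saddle point the calculation finds a barrier of 76.1 kcal/mol in electronic energy above the minimum at the reactant end of the path at ωB97M-V/def2-TZVP//B3LYP-D3(BJ)/def2-SVP in the gas phase. The bicyclic product then lies at a reaction energy of 56.6 kcal/mol in electronic energy between the minima at the two ends of the path at ωB97M-V/def2-TZVP//B3LYP-D3(BJ)/def2-SVP in the gas phase. As for where the top stands on the path, the saddle point is central.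

Your second question asks what could be said with nothing computed for this molecule itself. For that we need a set of related reactions, and we must know what binds them.

The members of the class share this much: C2-C4 forms, and C2-C8 and C6-C8 and C6-C4 change their bond order, from one reactant molecule, in the RGD1 data set, computed anew at B3LYP-D3(BJ)/def2-SVP. Nothing else is shared by rule. The numbers of the class are counted over the 39 reactions of this class from the RGD1 data set that we have computed anew, each with a path of our own that joins its two ends.

Where do their barriers lie? The middle of the set is a median barrier of the class of 86.2 kcal/mol in electronic energy above the minimum at the reactant end of the path. Toward the bottom of the spread stands a 10th-percentile barrier of the class of 75.5 kcal/mol. The other end of the path has its number too, a median reaction energy of the class of 57.2 kcal/mol in electronic energy.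

How does this serve our furan? With our own reaction taken out of the count, the class card's estimate of 86.3 kcal/mol for the barrier in electronic energy above the minimum at the reactant end of the path at ωB97M-V/def2-TZVP//B3LYP-D3(BJ)/def2-SVP in the gas phase, made without this reaction, came out 10.2 kcal/mol too high. How far such a procedure strays across the set is told by a mean absolute error of 5.7 kcal/mol for the card's own estimate of the barrier in electronic energy (the median of the other members), each member left out in turn.

Last, how long is the new bond at the top? Across the set the calculations give a median C2-C4 length of 1.86 Å at the transition states of the class, with a 10th-percentile C2-C4 length of 1.82 Å and a 90th-percentile C2-C4 length of 1.94 Å. Used as a forecast for our case, the class card's estimate of 1.86 Å for C2-C4 at the transition state, made without this reaction, came out 0.04 Å too long. The optimised saddle point of this reaction has C2-C4 at 1.82 Å at the transition state.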